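How can one saddle point have several different barriers?

Let us start with the bonds that have to change, and keep the labelled reaction in view: `CCC(C)(C)[C:6]#[CH:5].C1CO[BH:4]O1>>CCC(C)(C)[C:6](=[CH2:5])[B:4]1OCCO1`. C6-B4 forms, C5-H4 forms and B4-H4 breaks. H4 leaves B4 and ends on C5, while B4 ends on C6. The link C6-C5 is drawn triple on the left and double on the right. Look at what each alkyne carbon carries: C6 bears a carbon with two methyl groups and an ethyl group, and C5 bears a hydrogen of its own. The boron partner is a five-membered ring of one boron, two oxygens and two carbons, and that ring is still there in the product. As drawn, from left to right, this step is a hydroboration of an alkyne by a free monomeric borane, boron and hydrogen adding to one side over four centres.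

That gives us the structures, and the structures leave three questions open. How high does the saddle point lie above the starting molecules? How much does that height move when the energy method changes? And where does the path end?

Now to your question. A barrier is a difference between two energies, and every quoted value carries its kind of energy, its zero, its level and its medium. Here is our convention for what comes next: unless the sentence names something else, read every energy as electronic energy at ωB97M-V/def2-TZVP on geometries from B3LYP-D3(BJ)/def2-SVP in the gas phase and every barrier as measured from the separated molecules. For this saddle point the calculation finds a 32.6 kcal/mol barrier at ωB97M-V/def2-TZVP//B3LYP-D3(BJ)/def2-SVP in the gas phase, in electronic energy, above the separated molecules.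

Now keep the structures, swap the method and watch the number. In the calculation, level after level on the same structures (the saddle point and the minima on both sides, from B3LYP-D3(BJ)/def2-SVP), the barrier in electronic energy above the separated molecules in the gas phase reads 29.2 kcal/mol at B3LYP-D3(BJ)/def2-SVP, 35.7 kcal/mol at B3LYP-D3(BJ)/def2-TZVP, 29.8 kcal/mol at M06-2X/6-31G(d), 28.6 kcal/mol at PBE0-D3(BJ)/def2-TZVP and 32.6 kcal/mol at ωB97M-V/def2-TZVP. The first of those values belongs to the level that produced the geometries, and it serves as our reference. Take the second value in that row: from B3LYP-D3(BJ)/def2-SVP to B3LYP-D3(BJ)/def2-TZVP//B3LYP-D3(BJ)/def2-SVP the barrier, counted from the separated molecules, rises by 6.5 kcal/mol; both barriers are in electronic energy in the gas phase. The third value comes next: from B3LYP-D3(BJ)/def2-SVP to M06-2X/6-31G(d)//B3LYP-D3(BJ)/def2-SVP the barrier, counted from the separated molecules, moves by 0.6 kcal/mol: the two values count as about the same; both barriers are in electronic energy in the gas phase. And the fourth: from B3LYP-D3(BJ)/def2-SVP to PBE0-D3(BJ)/def2-TZVP//B3LYP-D3(BJ)/def2-SVP the barrier, counted from the separated molecules, moves by 0.6 kcal/mol: the two values count as about the same; both barriers are in electronic energy in the gas phase.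

That leaves the end of the path. The step shows a -43.3 kcal/mol reaction energy at B3LYP-D3(BJ)/def2-SVP in the gas phase, in electronic energy, between the minima at the two ends of the path. It also shows a -41.2 kcal/mol reaction energy at ωB97M-V/def2-TZVP//B3LYP-D3(BJ)/def2-SVP in the gas phase, in electronic energy, between the minima at the two ends of the path.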